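`Cl[C:2]#[N+:8][O-:4].CC(=O)O[C:1]1=[CH:5]CCCC1`

Let us take this case slowly, and start with the bonds. C2-C5 forms and O4-C1 forms; those are the two new bonds. Alongside them, C5-C1 drops to a single bond and C2-N8 drops to a double bond. Nothing is drawn as broken outright.

Now look at the two partners. One is `Cl[C:2]#[N+:8][O-:4]`, a chain of three reacting atoms, with a chlorine on C2, a formal positive charge on N8 and a formal negative charge on O4. The other is `CC(=O)O[C:1]1=[CH:5]CCCC1`, a six-membered carbon ring with one double bond, C5-C1. Which end of that double bond carries what? C1 carries the acetoxy group, and C5 carries a hydrogen. The product is `CC(=O)O[C@:1]12CCCC[C@H:5]1[C:2](Cl)=[N:8][O:4]2`. In it C1 has picked up O4 and C5 has picked up C2, so a new five-membered ring is joined to the old six-membered one along C5-C1. At the transition state the reacting atoms form a ring of five atoms: C2, N8, O4, C1 and C5.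

What is open, then? You can ask three things. How high is the barrier? Where on the path does the transition state lie? And do the two new bonds change side by side, or one and then the other?

You need two conventions to read what comes. On the bonds, the bond orders are of Wiberg's kind, in the IAO basis. On the energies, what follows is electronic energy at B3LYP-D3(BJ)/def2-SVP in the gas phase wherever nothing else is named, with each barrier counted from the complex of the two partners.

Begin at the reactant end and look at the two gaps that have to close, carbon to carbon and oxygen to carbon. There, at 3% of the stretch of the path in which the bonds change the electronic energy at B3LYP-D3(BJ)/def2-SVP in the gas phase is 9.0 kcal/mol above the complex of the two partners, with C2-C5 at 2.50 Å (bond order 0.07), O4-C1 at 2.69 Å (0.05).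

How high does the path go? The computed top of the path is a 12.6 kcal/mol barrier in electronic energy above the complex of the two partners at B3LYP-D3(BJ)/def2-SVP in the gas phase. A second treatment on the same geometry returns a 16.1 kcal/mol barrier in electronic energy above the complex of the two partners at ωB97M-V/def2-TZVP//B3LYP-D3(BJ)/def2-SVP in the gas phase.

And where does that top sit? In the calculation, the transition state lies at 22% of the stretch of the path in which the bonds change. Judged by how far the bond changes have come, the transition state is early.

Is there a resting place on the way across, an intermediate in which only one of the new bonds exists? On that, the path runs in one stage.

Now the sequence of the two new bonds. Each of them can be given a halfway mark. For the carbon-carbon bond, C2-C5 reaches half of its change at 36% of the stretch of the path in which the bonds change. For the oxygen-carbon bond, O4-C1 reaches half of its change at 58% of that stretch. As for the sequence, along the path O4-C1 lags behind C2-C5.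

Finally, go to the product end and look at the same two distances again, and at the energy that goes with them. Close to the finished ring, at 98% of the stretch of the path in which the bonds change the electronic energy at B3LYP-D3(BJ)/def2-SVP in the gas phase is 37.6 kcal/mol below the complex of the two partners, with C2-C5 at 1.52 Å (bond order 0.97), O4-C1 at 1.61 Å (0.81).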